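The benzyl member: `c1ccc(C[C@H:1]2[CH:8]=[CH:7][CH2:6]2)cc1>>c1ccc(C/[CH:1]=[CH:8]/[CH:7]=[CH2:6])cc1`. The isobutyl member: `CC(C)C[C@H:1]1[CH:8]=[CH:7][CH2:6]1>>CC(C)C/[CH:1]=[CH:8]/[CH:7]=[CH2:6]`.

The pair shown is made of two reactions of a single class: from left to right as drawn, an electrocyclic ring opening of a cyclobutene each time.

Same in both: the left-hand side is a four-membered ring of C1, C8, C7 and C6, with its double bond between C8 and C7, a methylene at C6, and C1 as the ring carbon carrying one hydrogen and the substituent. The right-hand side is an open-chain diene, its four carbons in the row C1, C8, C7, C6, with C6 as the methylene at the end. Bond changes, noted once for both members. C1-C6 breaks, and that ring bond is gone on the right. C1-C8 rises to a double bond. C7-C6 rises to a double bond. C8-C7 drops to a single bond.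

The one thing swapped is the group on C1: a benzyl group in the benzyl member, an isobutyl group in the isobutyl member. On both sides of each reaction it sits directly on C1, an atom whose bonds change. Its methylene is the atom bonded to C1, and the phenyl ring, or the carbon with the two methyl groups, sits one atom further off.

Structures are not part of the comparison: reactants and products are the gas-phase ones in both media; for both members the reaction energy is taken between the reactant and the product, each at its lowest located minimum, right-hand side less left-hand side; reaction energies are ranked with their signs, the more negative being the lower, and not ranked at 1.0 kcal/mol or less apart; neither the kind of energy nor the level changes: each number is an electronic reaction energy at B3LYP-D3(BJ)/def2-SVP.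

The reaction energies in the gas phase are -12.9 kcal/mol (the benzyl member) and -14.2 kcal/mol (the isobutyl member): a difference of 1.3 kcal/mol, and the isobutyl member lies lower.

In a conductor-like polarizable continuum model of toluene the benzyl member shows a reaction energy of -13.4 kcal/mol, the isobutyl member one of -14.7 kcal/mol: the isobutyl member is lower in reaction energy by 1.3 kcal/mol.

Run the isobutyl member's reaction forwards and the benzyl member's backwards, on paper: the energy of that exchange is the isobutyl member's reaction energy less the benzyl member's.

As the medium changes, the benzyl member's reaction energy shifts by -0.5 kcal/mol, the isobutyl member's by -0.5 kcal/mol; the difference is -1.3 kcal/mol both times: unchanged to the tenth.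

For 177 pairs from 120 reactions of the class, the median shift of a reaction energy is 0.4 kcal/mol in size, the median change of a difference 0.2 kcal/mol; eight in ten differences change by 0.4 kcal/mol or less; of 114 pairs with a lower member in the gas phase, that member is still the lower in the conductor-like model of toluene in 108, the other one in none, and the call is too close in 6; this pair is part of that count.

In the case of one more pair from this class, estimate the difference in the conductor-like model of toluene by the one in the gas phase; eight times out of ten the two lie within 0.4 kcal/mol; the lower member stays the lower in 108 of 114 pairs that can be ranked; single reaction energies are shifted at least twice as much, 0.4 kcal/mol against 0.2 kcal/mol in the median; the accuracy of the continuum model is not what these counts test.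

In this pair the difference is the same to the tenth at both settings, within the rule's 0.4 kcal/mol; the ranking is the same both times: the isobutyl member lies lower in the gas phase and in the conductor-like model of toluene.

How often such an estimate holds was counted on some computed cases of the class; for further cases it may hold less often.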